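`C[CH2:7][C:1]Cl`

H7-C1 forms and H7-C7 breaks in `C[CH2:7][C:1]Cl>>C/[CH:7]=[CH:1]/Cl`. The step drawn here, read from left to right, is a 1,2-shift of hydrogen in a singlet carbene. On the left stands a chlorocarbene: C1 is the carbene carbon, and as drawn it has two bonds, one to chlorine and one to C7. C7 is a methylene carbon carrying a methyl group, the hydrogen H7 and one further hydrogen. On the right stands chloropropene, drawn as the E isomer, with the methyl group and the chlorine on opposite sides of the double bond. H7 passes from C7 to C1. C7-C1, single on the left, rises to a double bond on the right. In the product, C1 carries chlorine and the former H7, and C7 carries the methyl group and one hydrogen.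

The comparison is of electronic energies in the gas phase; both levels are run on one set of geometries, from B3LYP-D3(BJ)/def2-SVP; reaction energies are differences between the reactant and the product, each at its lowest located minimum. For this step the calculation gives a reaction energy of -60.9 kcal/mol at M06-2X/def2-TZVP and of -58.5 kcal/mol at ωB97M-V/def2-TZVP: the reaction energy shifts by +2.4 kcal/mol. Within the class, over 117 counted steps, the shift has a median of +2.5 kcal/mol, eight of ten from +1.8 kcal/mol to +3.1 kcal/mol; this step, one of those counted, lies inside that span. As to a further step of the class, add 2.5 kcal/mol to the value at M06-2X/def2-TZVP, and the result estimates its reaction energy at ωB97M-V/def2-TZVP; the margin is 0.7 kcal/mol, that span's farthest reach from its median; what the margin covers is the shift's spread among the counted steps, not the error of either level. This step by the rule: -60.9 kcal/mol plus 2.5 kcal/mol comes to -58.4 kcal/mol; the calculation at ωB97M-V/def2-TZVP has -58.5 kcal/mol; 0.1 kcal/mol apart, inside the margin.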